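Trust nothing that cannot be read off the page. Begin with the drawing: `CC(C)C[C:8](=[O:2])[CH:10]=[C:6]=[O:5].CO[C:9]#[CH:7]>>CO[c:9]1[c:6](=[O:5])[cH:10][c:8](CC(C)C)[o:2][cH:7]1`. On one side, C8 carries the isobutyl group and the carbonyl oxygen O2. Next to it stands C10, which bears one hydrogen and is joined by a double bond to C6, and C6 carries O5 by a second double bond. On the other side, C9 carries the methoxy group and is triple-bonded to C7, which bears one hydrogen. The step drawn here, read from left to right, is a [4+2] cycloaddition of an alpha-oxoketene with an alkyne to a 4H-pyran-4-one. Two bonds form: O2-C7 and C6-C9. The drawn product has a six-membered ring. In it the methoxy group stays on C9, the isobutyl group stays on C8 and O5 stays on C6.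

What might one make of these groups before any calculation? The forecaster reasoned that the methoxy group would stabilise positive charge building on C9. It argued that the ketene end would take up the negative charge over C6 and O5 if O2 reached C7 first. The forecaster argued that the reverse sequence would leave positive character on C7 with nothing to stabilise it. It concluded that O2-C7 should run ahead and that C6-C9 should catch up past the saddle point, with no intermediate and in a single stage. The forecaster judged that cycloadditions of this ketene type should be facile and that the matched partners should lower the barrier further. It reasoned that the forming bonds should still be long at the saddle point and that the transition state should sit at a central position.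

Now to the calculation. Unless something else is named, an energy here is an electronic energy at B3LYP-D3(BJ)/def2-SVP in the gas phase, and a barrier is counted from the complex of the two partners. Bond orders are Wiberg bond orders in the IAO basis.

Where does the saddle point stand? The transition state lies at 32% of the stretch of the path in which the bonds change. What separates O2 from C7, and C6 from C9, at that spot? At 32% of the stretch of the path in which the bonds change the electronic energy at B3LYP-D3(BJ)/def2-SVP in the gas phase is 22.6 kcal/mol above the complex of the two partners, with O2-C7 at 2.17 Å (bond order 0.21), C6-C9 at 2.14 Å (0.29). How far have the two forming bonds travelled there? The blind forecast that the transition state would be central does not hold: the two forming bonds have made 24% of their change in bond order at the transition state, on average: by that measure (under 40% early, over 60% late) it is early; where it lies on the way, in per cent of the stretch, is another measure.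

How high is the climb? The calculation offers a 29.0 kcal/mol barrier in electronic energy above the complex of the two partners at ωB97M-V/def2-TZVP//B3LYP-D3(BJ)/def2-SVP in the gas phase. On the path itself it has a 22.6 kcal/mol barrier in electronic energy above the complex of the two partners at B3LYP-D3(BJ)/def2-SVP in the gas phase. The blind forecast of 14.0 kcal/mol for the barrier in electronic energy above the complex of the two partners at B3LYP-D3(BJ)/def2-SVP in the gas phase came out 8.6 kcal/mol too low.

Do O2-C7 and C6-C9 move at one pace? O2-C7 reaches half of its change at 54% of the stretch of the path in which the bonds change, and C6-C9 reaches half of its change at 47% of that stretch. On the sequence, the blind forecast that O2-C7 would change before C6-C9 along the path has the numbers leaning against it: they put C6-C9 ahead, though not by enough on every measure for a firm call. How many stages does the change of these bonds take? The forecast that the path would run in one stage holds: along the path the bonds change in one stage.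

What has become of O2-C7 and C6-C9 further along? At 99% of the stretch of the path in which the bonds change the electronic energy at B3LYP-D3(BJ)/def2-SVP in the gas phase is 36.6 kcal/mol below the complex of the two partners, with O2-C7 at 1.47 Å (bond order 0.98), C6-C9 at 1.52 Å (0.96). At 99% of that stretch the path is not yet at its end: the energy there lies 24.9 kcal/mol above the minimum at the product end of the path. The calculation finds a reaction energy of -61.5 kcal/mol in electronic energy between the minima at the two ends of the path at B3LYP-D3(BJ)/def2-SVP in the gas phase.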